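What is the barrier for the reaction of `CC(=O)[C@@H:2](C)[CH2:3][N+:7](C)(C)[O-:8]` to `C=C(C)C(C)=O` and `CN(C)O`, and what does that number depend on?

C2 carries an acetyl group, a methyl group and H2. C3 is a methylene carbon joined to C2 and to N7. N7 bears two methyl groups and O8, with a formal positive charge on N7 and a formal negative charge on O8. In this step H2-O8 forms, H2-C2 and C3-N7 break, and C2-C3 rises to a double bond.

From these structures one would expect O8 to act as an internal base that takes H2 from C2 as C3-N7 breaks. The forecaster reasoned that the acetyl group would make H2 more acidic and would lower the barrier. It reasoned that conjugation in the forming product would also help the transition state. The forecaster argued that the new oxygen-hydrogen bond and this conjugation would outweigh the lost carbon-hydrogen and carbon-nitrogen bonds. The step should then run clearly downhill in electronic energy.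

The saddle point in question has the acetyl carbonyl group s-cis to the forming C2-C3 double bond. Every number needs a convention: unless something else is named, an energy here is an electronic energy at ωB97M-V/def2-TZVP on geometries from B3LYP-D3(BJ)/def2-SVP in the gas phase, and a barrier is counted from the reactant at its lowest located minimum. For this saddle point the calculation has a barrier in electronic energy above the reactant at its lowest located minimum at ωB97M-V/def2-TZVP//B3LYP-D3(BJ)/def2-SVP in the gas phase that comes to 14.3 kcal/mol. The blind forecast of 22.0 kcal/mol for the barrier in electronic energy above the reactant at its lowest located minimum at ωB97M-V/def2-TZVP//B3LYP-D3(BJ)/def2-SVP in the gas phase was 7.7 kcal/mol too high. The two sides of the step are separated by a reaction energy of 5.1 kcal/mol in electronic energy between the separate, relaxed molecules of the two sides at ωB97M-V/def2-TZVP//B3LYP-D3(BJ)/def2-SVP in the gas phase. The blind forecast of -12.0 kcal/mol for the reaction energy in electronic energy between the separate, relaxed molecules of the two sides at ωB97M-V/def2-TZVP//B3LYP-D3(BJ)/def2-SVP in the gas phase was 17.1 kcal/mol too low.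

The next question is the kind of energy. Zero-point energy is the vibrational energy that a molecule keeps even in its lowest vibrational level. With this term the calculation has a barrier in electronic energy with zero-point energy above the reactant at its lowest located minimum at ωB97M-V/def2-TZVP//B3LYP-D3(BJ)/def2-SVP in the gas phase that comes to 10.6 kcal/mol. Put as a shift, going from electronic energy to electronic energy with zero-point energy at B3LYP-D3(BJ)/def2-SVP in the gas phase lowers the barrier, counted from the reactant at its lowest located minimum, by 3.6 kcal/mol. Enthalpy comes next, with a barrier in enthalpy above the reactant at its lowest located minimum at ωB97M-V/def2-TZVP//B3LYP-D3(BJ)/def2-SVP in the gas phase that comes to 10.6 kcal/mol. Free energy brings a barrier in free energy (harmonic, 1 atm) above the reactant at its lowest located minimum at ωB97M-V/def2-TZVP//B3LYP-D3(BJ)/def2-SVP in the gas phase that comes to 10.4 kcal/mol. Treating the low modes after Grimme brings a barrier in free energy (low modes after Grimme, 1 atm) above the reactant at its lowest located minimum at ωB97M-V/def2-TZVP//B3LYP-D3(BJ)/def2-SVP in the gas phase that comes to 10.5 kcal/mol. The other standard state gives a barrier in free energy (harmonic, 1 M) above the reactant at its lowest located minimum at ωB97M-V/def2-TZVP//B3LYP-D3(BJ)/def2-SVP in the gas phase that comes to 10.4 kcal/mol and, with the Grimme treatment, a barrier in free energy (low modes after Grimme, 1 M) above the reactant at its lowest located minimum at ωB97M-V/def2-TZVP//B3LYP-D3(BJ)/def2-SVP in the gas phase that comes to 10.5 kcal/mol.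

That leaves the starting point of the count. The minimum at the reactant end of the path is a starting point of its own, and from it the calculation has a barrier in electronic energy above the minimum at the reactant end of the path at ωB97M-V/def2-TZVP//B3LYP-D3(BJ)/def2-SVP in the gas phase that comes to 14.2 kcal/mol.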